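The bonds that form and break are read from this step: `[RhH2+:1]<-1<-2(<-[OH]C)(<-[CH:5](=[CH2:6]2)CN(C)[C@H](Cn2c3ccccc3nc2S)C)<-[P:4](CCC[P:3]1(c1ccccc1)c1ccccc1)(c1ccccc1)c1ccccc1>>[RhH+:1]<-1(<-[P:4](c2ccccc2)(CCC[P:3]1(c1ccccc1)c1ccccc1)c1ccccc1)([C@@H:5](CN([C@@H](C)Cn1c2ccccc2nc1S)C)[CH3:6])<-[OH]C` C6-H1 forms, and Rh1-H1 and Rh1-C6 pass into an agostic contact. The step is a hydride shift from a cationic rhodium dihydride to the end carbon of a bound alkene. An arrow marks a ligand atom that lends electrons to the metal, and arrows from neighbouring carbons stand together for one side-on hold. Geometries and energies stem from OrbMol v2, which is a neural network potential. At the start Rh1 holds bis(diphenylphosphino)propane and methanol. Rh1 also holds H1, a further unnamed hydride and the alkene C5-C6. Carbon C5 carries a methylene group leading to a tertiary amine, whose nitrogen bears a methyl group and a stereocentre. From that centre, which has its own methyl group, a methylene group runs to a ring nitrogen of a benzimidazole with a sulfanyl group on the carbon between its nitrogens. The atoms that travel are H1 and C6, while C5 stays on the metal.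

Must the alkene turn before the hydrogen can travel? At the start the alkene is already lined up with the bond from Rh1 to H1. What holds the departing atoms at the end of the step? It is not drawn, but at the end H1 and C6 are still held by Rh1, an agostic contact. What charge does the complex carry, and does an anion accompany it? The system carries a single positive charge, with no counterion. Were other arrangements around the metal examined? Forms with the ligands rearranged were not computed.

How far has H1 left the metal along the path? At the top of the barrier Rh1-H1 stands at 1.61 Å; it is 1.56 Å in the starting form and 1.84 Å in the final form. Rh1-C6 is 2.24 Å at the top of the barrier, against 2.27 Å in the starting form and 2.32 Å in the final form. C6-H1 is 1.19 Å in the final form. The saddle-point length of C6-H1 is left out, as the method fixes it less well. What becomes of the alkene bond? In the starting form C5-C6 is 1.38 Å, at the top of the barrier 1.41 Å, in the final form 1.49 Å. The remaining contacts of the metal follow. Rh1-C5 is 2.17 Å at the top of the barrier and 2.07 Å in the final form. At the top of the barrier Rh1-P3 stands at 2.35 Å; it is 2.40 Å in the starting form and 2.25 Å in the final form. At the top of the barrier Rh1-P4 comes to 2.33 Å; it is 2.29 Å in the starting form and 2.38 Å in the final form.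

OrbMol v2 approximates ωB97M-V/def2-TZVPD; a small network taught at that level on similar steps corrected its electronic energies. With the shape settled, the energies come next. Gas-phase electronic energy is meant, measured from the first minimum. The step has a barrier of 2.1 kcal/mol. The path started from a single starting conformer. The same path gives 5.7 kcal/mol for the reverse step. Counted from the start, the final form is 3.6 kcal/mol lower. In one direction, forward or back, the barrier is near the error of the method. Electronic energies contain no zero-point energy, and a hydrogen moves in this step.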